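Notes for later, reading the drawing: `CC(=O)c1ccc(/[CH:9]=[CH:8]/[CH2:1][SiH2:3]C)cc1>>CC(=O)c1ccc([C@H:9]([SiH2:3]C)[CH:8]=[CH2:1])cc1`. Si3 is the silicon of a methylsilane: it carries one methyl group and two hydrogens, and its fourth bond goes to C1, a methylene carbon. C1 is joined to C8, and C8 is joined to C9 by a double bond, with one hydrogen on each of these two alkene carbons. C9 also carries a benzene ring. That ring has two substituents, para to each other: the chain at C9 and an acetyl group, a carbonyl carbon with a methyl group on it. Neither C8 nor C9 touches silicon in the reactant.

In the reaction, silicon goes from one end of the three-carbon unit to the other: the Si3-C9 bond forms and the Si3-C1 bond breaks. In the same step, C1-C8 rises to a double bond and C8-C9 drops to a single bond. What is new in the product is a vinyl group on C9, with C1 as its methylene end. C9 now bears silicon, a hydrogen, the ring and that vinyl group, four different groups, drawn as one enantiomer.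

For this reaction's class there is a card (the numbers of one class's reactions, counted together), made from 51 reactions that we computed ourselves; as drawn, each is a 1,3-silyl shift of an allylsilane; they all start from an allylsilane with an (E) group at position 3 and one methyl group and two hydrogens on silicon. A barrier counts from the minimum at the reactant end of the path; all energies are electronic, at ωB97M-V/def2-TZVP//B3LYP-D3(BJ)/def2-SVP in the gas phase. The card's barriers have a median of 47.5 kcal/mol; eight of ten lie between 43.3 kcal/mol and 50.6 kcal/mol. The card's test on itself: each member is left out in turn and given the median of the others; the mean absolute error is 2.5 kcal/mol, and 53% of the estimates lie within two kcal/mol. The estimate for this reaction is 47.5 kcal/mol: the median of the members beside it. This reaction's calculated barrier is 45.5 kcal/mol. This reaction's barrier falls inside the span of eight of ten of the card's barriers. The estimate missed by 2.0 kcal/mol, too high; that is about as large as the card's mean error of 2.5 kcal/mol. At the saddle point, the card has Si3-C9 between 2.32 Å and 2.39 Å in eight of ten reactions and estimates 2.36 Å; calculated: 2.37 Å; the card has Si3-C1 between 2.34 Å and 2.46 Å in eight of ten reactions and estimates 2.41 Å; calculated: 2.46 Å.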